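The ring of `CC(C)(C)[C:6]1=[CH:2][C@H:3](C)[S:4](=O)(=O)[CH2:1]1` has five atoms: C1, C6, C2, C3 and S4. S4 carries two oxygens and stands between C1 and C3. C1 is a methylene end with two hydrogens. C3 carries one hydrogen and a methyl group. C6 carries the tert-butyl group, and the ring double bond joins it to C2, which has one hydrogen.

Which bonds must change? C3-S4 breaks and C1-S4 breaks. C3-C2 rises to a double bond, C6-C1 rises to a double bond, and C2-C6 drops to a single bond. The sulfur leaves with its two oxygens as `O=S=O`, and the four carbons C1, C6, C2 and C3 stay behind as a chain with two double bonds.

Where, then, do the two paths part? The list of bonds is the same for both. They differ in the arrangement at the C3-C2 double bond of the product, and they go by that name. The E-alkene path leads to `C=C(/C=C/C)C(C)(C)C`, and the Z-alkene path leads to `C=C(/C=C\C)C(C)(C)C`.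

What would one expect of this fork from the structures alone? The forecaster pictured C1 and C3 rotating in a correlated fashion as the ring opened. The forecaster reasoned that the sense of rotation at C1 would not matter, with hydrogens alone on that carbon. The turn at C3 should decide where the methyl group ends up. Outward rotation would give the E-alkene and would carry the methyl group into open space. Inward rotation would give the Z-alkene and would sweep the methyl group toward the hydrogens on C1. The tert-butyl group on C6 should make that region tighter still. The forecaster thought that nothing electronic would tell the two senses of rotation apart. The forecaster expected that the E-alkene path would have the lower barrier, and it guessed a gap of the size that forcing one methyl group inward should bring.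

Energies are given in electronic energy at ωB97M-V/def2-TZVP//B3LYP-D3(BJ)/def2-SVP in the gas phase, unless something else is named, and a barrier is counted from the reactant at its lowest located minimum. As to the order of the two barriers, the blind forecast that the E-alkene path would have the lower barrier holds: the barrier in electronic energy above the reactant at its lowest located minimum at ωB97M-V/def2-TZVP//B3LYP-D3(BJ)/def2-SVP in the gas phase on the E-alkene path, 34.4 kcal/mol, is lower than that on the Z-alkene path, 40.1 kcal/mol. The blind forecast of 3.0 kcal/mol for the gap by which the E-alkene path would lie below the other, both barriers taken in electronic energy above the reactant at its lowest located minimum at ωB97M-V/def2-TZVP//B3LYP-D3(BJ)/def2-SVP in the gas phase, came out 2.7 kcal/mol too small.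

How do the two paths stand from the common zero? In the calculation, the barrier in electronic energy above the reactant at its lowest located minimum at ωB97M-V/def2-TZVP//B3LYP-D3(BJ)/def2-SVP in the gas phase of the Z-alkene path lies 5.7 kcal/mol above that of the E-alkene path. The E-alkene path is favoured over the Z-alkene path, of the paths computed. A second pair of barriers belongs here. The barrier in electronic energy above the reactant at its lowest located minimum at B3LYP-D3(BJ)/def2-SVP in the gas phase on the Z-alkene path, 24.4 kcal/mol, is higher than that on the E-alkene path, 20.5 kcal/mol.

How do the two sides of the reaction compare in energy? The reaction energy in electronic energy between the separate, relaxed molecules of the two sides at ωB97M-V/def2-TZVP//B3LYP-D3(BJ)/def2-SVP in the gas phase on the E-alkene path, 21.6 kcal/mol, and that on the Z-alkene path, 22.5 kcal/mol, are about the same.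

What sets the two transition states apart? For this comparison, by bond order is meant the Wiberg bond order in the IAO basis, by charge the IAO charge, at B3LYP-D3(BJ)/def2-SVP. The transition state is central in both paths.

How far have C3-S4 and C1-S4 come on each path? The mean share of their change in bond order that the two breaking bonds have made at the Z-alkene transition state, 60%, is larger than that at the E-alkene transition state, 53%. And how evenly do the two bonds move? The synchronicity at the E-alkene transition state, 0.83, is smaller than that at the Z-alkene transition state, 0.89.

The charges come next. The two paths are about the same in the charge on C3 and the charge on C1, all at the transition state. Next comes S4: the charge on S4 at the Z-alkene transition state, 1.47 e, is more negative than that at the E-alkene transition state, 1.51 e.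

Does the charge on S4 go along with the barrier here?

In this pair the lower barrier in electronic energy above the reactant at its lowest located minimum at ωB97M-V/def2-TZVP//B3LYP-D3(BJ)/def2-SVP in the gas phase goes with the more positive charge on S4 at the transition state.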